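`[Cl:3][C:6][Cl:4].[CH:5]#[CH:7]>>[Cl:3][C:6]1([Cl:4])[CH:5]=[CH:7]1`

`[Cl:3][C:6][Cl:4].COC[C:7]#[CH:5]>>COC[C:7]1=[CH:5][C:6]1([Cl:3])[Cl:4]`

Taken from left to right as drawn, the one reaction is an addition of a singlet carbene to an alkyne (a cyclopropene forms) and so is the other.

Same in both: the left-hand side holds the carbene, C6 carrying Cl3 and Cl4, beside an alkyne with a triple bond between C5 and C7. The right-hand side of each is one molecule, a cyclopropene. The right-hand side has two bonds that the left-hand side lacks, C6-C5 and C6-C7. Of the three bonds between C5 and C7, one is gone, leaving C5-C7 drawn as a double bond. The one group changed is the one on C7: a hydrogen in the hydrogen member, a methoxymethyl group in the methoxymethyl member, attached through its methylene carbon. On the left-hand side this group sits directly on C7 as an alkyne carbon; on the right-hand side it sits directly on C7 as a ring carbon. So on both sides it stands on an atom whose bonds change, and the oxygen of the methoxymethyl group lies further off.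

What is compared throughout is the electronic reaction energy in the gas phase; the same structures, those optimised at B3LYP-D3(BJ)/def2-SVP, are used at both levels; either member's reaction energy is a difference between the separate, relaxed molecules of the two sides: right-hand side less left-hand side; lower means more negative or less positive, and a lower member is named only where the two differ by more than 1.0 kcal/mol.

The reaction energies at B3LYP-D3(BJ)/def2-SVP are -69.8 kcal/mol (the hydrogen member) and -72.5 kcal/mol (the methoxymethyl member), so that the methoxymethyl member lies 2.7 kcal/mol lower.

At B3LYP-D3(BJ)/def2-TZVP, -62.1 kcal/mol is computed as the reaction energy of the hydrogen member, -63.9 kcal/mol as that of the methoxymethyl member; the methoxymethyl member's reaction energy is the lower of the two, by 1.8 kcal/mol.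

Subtracting the hydrogen member's reaction energy from the methoxymethyl member's gives the energy of a formal exchange: the methoxymethyl member's reaction forwards, the hydrogen member's backwards.

Putting B3LYP-D3(BJ)/def2-TZVP in place of B3LYP-D3(BJ)/def2-SVP shifts the hydrogen member's reaction energy by +7.7 kcal/mol and the methoxymethyl member's by +8.6 kcal/mol; the difference was -2.7 kcal/mol and becomes -1.8 kcal/mol: a change of 0.9 kcal/mol.

For this class the count runs over 177 pairs, which draw on 135 reactions: this change of level shifts a reaction energy by 8.3 kcal/mol and the difference within a pair by 0.4 kcal/mol, median sizes; in eight pairs out of ten the difference changes by at most 1.0 kcal/mol; for the 79 pairs that can be ranked at B3LYP-D3(BJ)/def2-SVP, the ranking at B3LYP-D3(BJ)/def2-TZVP is the same in 55, reversed in none and too close to call in 24; this pair is part of that count.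

For a pair of the class that was not counted, estimate the difference at B3LYP-D3(BJ)/def2-TZVP by the one at B3LYP-D3(BJ)/def2-SVP; eight times out of ten the two lie within 1.0 kcal/mol; of the 79 ranked pairs the ranking survives in 55; the 0.4 kcal/mol of a difference compares with 8.3 kcal/mol for a reaction energy on its own: at least double; what is measured is the change of level, not the error of either level.

Carried over unchanged, this pair's difference would be off by 0.9 kcal/mol, within the 1.0 kcal/mol allowed; and the methoxymethyl member keeps the lower reaction energy from B3LYP-D3(BJ)/def2-SVP to B3LYP-D3(BJ)/def2-TZVP.

How often such an estimate holds was counted on some computed cases of the class; for further cases it may hold less often.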